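`O=c1o[cH:9][cH:8][cH:3][c:7]1Cl.Br[C:4]#[CH:5]>>O=C1O[C@H:9]2[CH:8]=[CH:3][C@:7]1(Cl)[CH:5]=[C:4]2Br`

`O=c1o[cH:9][cH:8][cH:3][c:7]1Cl.[CH:5]#[CH:4]>>O=C1O[C@@H:9]2[CH:8]=[CH:3][C@@:7]1(Cl)[CH:5]=[CH:4]2`

The pair shown is made of two reactions of a single class: each time, from left to right as drawn, a Diels-Alder reaction of a 2-pyrone with an alkyne.

The single change between the two structures stands on C4: the bromo member carries a bromine atom there, the hydrogen member a hydrogen atom. On the left-hand side of each reaction stand two separate molecules. One is common to both members: a six-membered ring of five carbons and one oxygen, with a carbonyl carbon beside the ring oxygen and a chlorine atom on the next ring carbon. In the labels, the ring runs from C7, which bears the chlorine, through C3 and C8 to C9, which is bonded to the ring oxygen. The other molecule is the alkyne made of C4 and C5. On the right-hand side stands one bicyclic molecule with C7 and C9 as its bridgeheads. Two bonds form, C7-C5 and C9-C4, and no bond breaks. C5-C4 is a triple bond on the left-hand side and a double bond on the right-hand side. C7-C3 drops to a single bond, C8-C9 drops to a single bond, and C3-C8 rises to a double bond. The changed group sits on an atom whose bonds change: on the left-hand side on the alkyne carbon C4, on the right-hand side on the alkene carbon C4, now bonded to C9.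

One definition serves both members: right-hand side less left-hand side, taken between the separate, relaxed molecules of the two sides; lower means further towards the negative; at 1.0 kcal/mol or less apart, two reaction energies are too close to call; reactants and products keep the structures optimised at B3LYP-D3(BJ)/def2-SVP, at whichever level their energy is computed; the reaction energies compared are electronic ones, for the gas phase.

For the reaction energy at B3LYP/def2-SVP the calculation returns -32.5 kcal/mol for the bromo member and -30.1 kcal/mol for the hydrogen member: the bromo member is lower in reaction energy by 2.4 kcal/mol.

At B3LYP-D3(BJ)/def2-SVP, -40.8 kcal/mol is computed as the reaction energy of the bromo member, -36.8 kcal/mol as that of the hydrogen member, so that the bromo member lies 4.0 kcal/mol lower.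

Run the hydrogen member's reaction forwards and the bromo member's backwards, on paper: the energy of that exchange is the hydrogen member's reaction energy less the bromo member's.

The shifts from B3LYP/def2-SVP to B3LYP-D3(BJ)/def2-SVP are -8.3 kcal/mol (the bromo member) and -6.7 kcal/mol (the hydrogen member); that takes the difference from +2.4 kcal/mol to +4.0 kcal/mol: a change of 1.6 kcal/mol.

For 550 counted pairs from 320 reactions of the class, one reaction energy shifts by 8.9 kcal/mol and a pair's difference by 1.2 kcal/mol (median sizes); in eight pairs out of ten the difference changes by 2.3 kcal/mol at most; for the 433 pairs that can be ranked at B3LYP/def2-SVP, the ranking at B3LYP-D3(BJ)/def2-SVP is the same in 377, reversed in 4 and too close to call in 52; this pair was itself counted for the class.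

For a pair of the class that was not counted, the difference at B3LYP/def2-SVP serves as the estimate at B3LYP-D3(BJ)/def2-SVP, to within 2.3 kcal/mol eight times out of ten; the lower member stays the lower in 377 of 433 pairs that can be ranked; for a single reaction energy the median shift is 8.9 kcal/mol: at least twice a difference's 1.2 kcal/mol; whether either level is right in itself, these counts do not say.

The rule, applied to this pair, misses by 1.6 kcal/mol, within the 2.3 kcal/mol allowed; the ranking is the same both times: the bromo member lies lower at B3LYP/def2-SVP and at B3LYP-D3(BJ)/def2-SVP.

How often such an estimate holds was counted on some computed cases of the class; for further cases it may hold less often.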